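Let us put the step on the board, `CC[C@@H:7](C(C)C)[C:9](=O)[N:3]=[N+:4]=[N-:1]>>CC[C@@H:7](C(C)C)[N:3]=[C:9]=O.[N:4]#[N:1]`, and name the bonds that have to be made and broken. C7-C9 breaks and N3-N4 breaks, while C7-N3 forms. C9-N3 rises to a double bond, and N4 and N1 leave as dinitrogen, joined by the triple bond drawn on the right. C7 carries its hydrogen, an ethyl group and an isopropyl group on both sides of the arrow, and C9 keeps its oxygen.

The step drawn here, read from left to right, is a Curtius rearrangement.

The saddle point and the minima on both sides were optimised at B3LYP-D3(BJ)/def2-SVP, and each further level we take up is a single point on those structures. So we have two questions for the board. How high is the saddle point at each level? And what does each level give for the energy between the two sides?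

Barriers are counted from the reactant at its lowest located minimum; unless something else is named they are given in electronic energy, in the gas phase, at B3LYP-D3(BJ)/def2-SVP. We start at the level of the geometries, where the saddle point stands at a barrier of 33.8 kcal/mol in electronic energy above the reactant at its lowest located minimum at B3LYP-D3(BJ)/def2-SVP in the gas phase. Beside it we write a -45.5 kcal/mol reaction energy in electronic energy between the separate, relaxed molecules of the two sides at B3LYP-D3(BJ)/def2-SVP in the gas phase.

Our first single point keeps the basis set and leaves off the dispersion term. That level gives a barrier of 33.7 kcal/mol in electronic energy above the reactant at its lowest located minimum at B3LYP/def2-SVP//B3LYP-D3(BJ)/def2-SVP in the gas phase. For the two sides we write a -48.6 kcal/mol reaction energy in electronic energy between the separate, relaxed molecules of the two sides at B3LYP/def2-SVP//B3LYP-D3(BJ)/def2-SVP in the gas phase. At B3LYP-D3(BJ)/def2-SVP, in electronic energy, the D3(BJ) dispersion term moves the barrier, counted from the reactant at its lowest located minimum, by 0.1 kcal/mol, which counts as about the same.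

Now we change the basis set and stay with the same functional, still with the dispersion term left off. Here the saddle point comes out at a barrier of 28.9 kcal/mol in electronic energy above the reactant at its lowest located minimum at B3LYP/6-31G(d)//B3LYP-D3(BJ)/def2-SVP in the gas phase. The two sides stand at a -49.4 kcal/mol reaction energy in electronic energy between the separate, relaxed molecules of the two sides at B3LYP/6-31G(d)//B3LYP-D3(BJ)/def2-SVP in the gas phase. Going from B3LYP-D3(BJ)/def2-SVP to B3LYP/6-31G(d)//B3LYP-D3(BJ)/def2-SVP, in electronic energy in the gas phase, lowers the barrier, counted from the reactant at its lowest located minimum, by 4.9 kcal/mol.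

Next we restore the dispersion term and take a third basis set. On the board goes a barrier of 28.1 kcal/mol in electronic energy above the reactant at its lowest located minimum at B3LYP-D3(BJ)/def2-TZVP//B3LYP-D3(BJ)/def2-SVP in the gas phase. Next to it we put a -50.5 kcal/mol reaction energy in electronic energy between the separate, relaxed molecules of the two sides at B3LYP-D3(BJ)/def2-TZVP//B3LYP-D3(BJ)/def2-SVP in the gas phase. Going from B3LYP-D3(BJ)/def2-SVP to B3LYP-D3(BJ)/def2-TZVP//B3LYP-D3(BJ)/def2-SVP, in electronic energy in the gas phase, lowers the barrier, counted from the reactant at its lowest located minimum, by 5.7 kcal/mol.

Two other functionals remain, each with its own basis set. We begin with a barrier of 27.6 kcal/mol in electronic energy above the reactant at its lowest located minimum at M06-2X/6-311+G(d,p)//B3LYP-D3(BJ)/def2-SVP in the gas phase. Its partner for the two sides is a -55.1 kcal/mol reaction energy in electronic energy between the separate, relaxed molecules of the two sides at M06-2X/6-311+G(d,p)//B3LYP-D3(BJ)/def2-SVP in the gas phase. Going from B3LYP-D3(BJ)/def2-SVP to M06-2X/6-311+G(d,p)//B3LYP-D3(BJ)/def2-SVP, in electronic energy in the gas phase, lowers the barrier, counted from the reactant at its lowest located minimum, by 6.2 kcal/mol.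

The last entry on the board is a barrier of 30.9 kcal/mol in electronic energy above the reactant at its lowest located minimum at ωB97X-D/def2-TZVP//B3LYP-D3(BJ)/def2-SVP in the gas phase. With it goes a -52.0 kcal/mol reaction energy in electronic energy between the separate, relaxed molecules of the two sides at ωB97X-D/def2-TZVP//B3LYP-D3(BJ)/def2-SVP in the gas phase. Going from B3LYP-D3(BJ)/def2-SVP to ωB97X-D/def2-TZVP//B3LYP-D3(BJ)/def2-SVP, in electronic energy in the gas phase, lowers the barrier, counted from the reactant at its lowest located minimum, by 2.8 kcal/mol.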